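Bonds to make and break in `O=[C:6]=[CH:5]Cl.COCC[CH:4]=[O:2]>>COCC[C@@H:4]1[C@@H:5](Cl)[C:6](=O)[O:2]1`: C5-C4 and C6-O2 are the new ones, and nothing is lost outright. The other two changes are changes of order: C5-C6 drops to a single bond and C4-O2 drops to a single bond.

Left side. `O=[C:6]=[CH:5]Cl` is chloroketene. C6 carries two double bonds, one to C5 and one to an unlabelled oxygen, and C5 carries the chlorine and a hydrogen. `COCC[CH:4]=[O:2]` is an aldehyde: C4 is the carbonyl carbon, O2 is its oxygen, and C4 also holds a hydrogen and a two-carbon chain ending in a methoxy group. No bond in that chain changes, and the chlorine stays on C5 throughout. The unlabelled oxygen on C6 keeps its double bond as drawn.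

Now count neighbours. C4 starts with three and ends with four, the addition being C5. C5 also goes from three to four, the addition being C4. C6 goes from two to three and O2 goes from one to two, and these two gain each other. Every labelled atom thus picks up exactly one new neighbour.

Right side. `COCC[C@H:4]1[O:2][C:6](=O)[C@@H:5]1Cl` is a four-membered lactone. Its ring runs C4, C5, C6, O2 and back to C4, so O2 is now the ring oxygen of an ester and C6 is its carbonyl carbon. Each reactant supplies two ring atoms: C5 and C6 come from the ketene, C4 and O2 from the aldehyde. The chlorine on C5 and the methoxyethyl chain on C4 now stand on neighbouring ring atoms. Both C4 and C5 are stereocentres in the product, and the drawing fixes a configuration at each.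

The four changes belong to the same step, with one saddle point between the two ends. How high does that saddle point stand?

No structure was relaxed in a solvent: each number there rests on single points at the gas-phase geometries and is set against the gas phase; energies are electronic, at B3LYP-D3(BJ)/def2-SVP, the barrier counted from the complex of the two partners; 0.5 kcal/mol or less counts as about the same. The calculation finds a barrier of 18.4 kcal/mol in the gas phase. In the conductor-like model acetonitrile lowers the barrier by 1.9 kcal/mol and toluene lowers it by 0.9 kcal/mol. In SMD acetonitrile lowers the barrier by 2.6 kcal/mol and toluene lowers it by 1.3 kcal/mol. Between the conductor-like model and SMD the barrier differs most for acetonitrile: by 0.7 kcal/mol, SMD's being the lower. The charges are IAO charges. The labelled atoms are C4 and O2 of the aldehyde group and C5 and C6 of the ketene unit, and at them C5-C4 and C6-O2 form, and C5-C6 and C4-O2 drop to single bonds. The labelled atoms bear 0.11 e less charge, whatever its sign, at the transition state than at the reactant end of the path. Take 100 steps computed alike whose labelled atoms bear over 0.10 e less charge, signs aside, at the transition state: acetonitrile in the conductor-like model lowers the barrier in 31 of them, leaves it about the same in 36 and raises it in 33; this step is among the 31 with the lower barrier; in SMD acetonitrile lowers this step's barrier.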